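What price in energy does this step carry: `CO[C:7]([CH-:6][N+:10]#[C:2]C)=[C:4](C)[CH3:3]>>CO/[C:7](=[CH:6]/[N:10]=[CH:2]/C)[C:4](C)=[CH2:3]`?

As drawn, from left to right, this step is a [1,6] shift of hydrogen from a methyl group, cis to the dipole on the far carbon of the vinyl group, to the nitrile carbon of a C-vinyl nitrile ylide, giving a 2-azatriene.

Which bonds have to change? H3 leaves C3 and arrives at C2, so H3-C3 breaks and H3-C2 forms. The chain between them rearranges as drawn: C3-C4 rises to a double bond, C4-C7 drops to a single bond, C7-C6 rises to a double bond and N10-C2 drops from a triple to a double bond.

What sits on or next to the reacting atoms? C3 is a methyl carbon on C4, and C4 bears a second methyl group. C2 bears a methyl group of its own and is triply bonded to the positively charged N10. C7 bears a methoxy group, and C6 carries the formal negative charge.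

Where does H3 stand between the two carbons on its way across? The path opens with H3-C3 measuring 1.11 Å at the reactant end of the path. At the saddle of the path, the calculation finds 1.47 Å for H3-C2 and 1.28 Å for H3-C3 at the transition state.

By bond order is meant the Wiberg bond order in the IAO basis, by charge the IAO charge, at B3LYP-D3(BJ)/def2-SVP. By that measure, how far has each bond to H3 come? H3-C2 has covered 38% of the way to its product bond order at the transition state, and H3-C3 has covered 39% of the way to its product bond order. At the transition state, H3-C3 and H3-C2 are about equally far along. The saddle point is early, and the path runs in one stage.

What happens meanwhile in the chain from C3 to C6? It carries a C3-C4 bond order of 1.24 at the transition state, a C4-C7 bond order of 1.43 and a C7-C6 bond order of 1.27.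

Does the charge on the migrating hydrogen change on the way across? The calculation sets H3 with a charge of 0.13 e at the reactant end of the path beside H3 with a charge of 0.12 e at the transition state.

Now for the price itself. Here the level is PBE0-D3(BJ)/def2-SVP//B3LYP-D3(BJ)/def2-SVP in the gas phase, energies are told in electronic energy and a barrier is measured from the minimum at the reactant end of the path, save where something else is named. The calculation gives a barrier of 9.7 kcal/mol at PBE0-D3(BJ)/def2-SVP//B3LYP-D3(BJ)/def2-SVP in the gas phase, in electronic energy, above the minimum at the reactant end of the path. Where does the step end? The whole step comes out at a reaction energy of -18.6 kcal/mol at PBE0-D3(BJ)/def2-SVP//B3LYP-D3(BJ)/def2-SVP in the gas phase, in electronic energy, between the minima at the two ends of the path.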